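The forecaster saw the structures, the bonds that change, the level and the medium, and every number of the calculation stayed hidden from it. Let us write on the board what it saw: `CCCCC[S:2]C.C[C:5](=[O:9])[O:7][OH:1]>>CCCCC[S@@:2](C)=[O:1].C[C:5]([OH:9])=[O:7]`.

As drawn, from left to right, this step is an oxidation of a sulfide or thiophene at sulfur by a peracid.

The barrier is computed for the neutral sulfide and the neutral peracid in the gas phase, so it gives no rate, and this step alone does not show how a sulfide compares with its sulfoxide.

Partner A is `CCCCC[S:2]C`, which bears S2, and partner B is `C[C:5](=[O:9])[O:7][OH:1]`, which bears O1, C5, H1, O7 and O9. Partner A carries a pentyl chain and a methyl group on S2. On partner B, O1 carries H1 and is joined through O7 to C5, and C5 carries a methyl group and a double bond to O9. Reading across the arrow, S2-O1 and H1-O9 form, while O1-H1 and O1-O7 break. C5-O9 drops to a single bond and O7-C5 rises to a double bond. So O1 ends up on sulfur, and H1 ends up on O9, in a product acid whose two oxygens have traded roles.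

Now we follow the reasoning from the drawing alone. The forecaster pictured sulfur attacking O1 as the peroxide link stretched and broke. It reasoned that H1 would pass to O9 within the same transition state, so that the acid would leave as a neutral molecule. The forecaster argued that the two alkyl groups should make the attack on O1 easy. It judged that this neutral route would need no charge separation and should keep the barrier down even in the gas phase. The forecaster reasoned that trading a weak peroxide bond for a strong sulfur-oxygen bond should make the step strongly exothermic, and that the transition state should therefore lie early. It expected O1-H1 to be stretched only slightly at that point. It also expected H1-O9 to be a long contact there.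

With that on the board, we open the calculation. Energies are given in enthalpy at ωB97M-V/def2-TZVP//B3LYP-D3(BJ)/def2-SVP in the gas phase and a barrier is counted from the separated molecules, unless something else is named. Across the arrow the calculation has a -43.4 kcal/mol reaction energy between the separate, relaxed molecules of the two sides, in enthalpy at ωB97M-V/def2-TZVP//B3LYP-D3(BJ)/def2-SVP in the gas phase. How high does the path climb on the way?

Level after level on the same structures (the saddle point and the minima on both sides, from B3LYP-D3(BJ)/def2-SVP), the barrier in enthalpy above the separated molecules in the gas phase reads 6.3 kcal/mol at B3LYP/6-31G(d), 4.3 kcal/mol at PBE0-D3(BJ)/def2-SVP, 12.0 kcal/mol at ωB97X-D/def2-TZVP and 12.1 kcal/mol at ωB97M-V/def2-TZVP. The blind forecast of 11.0 kcal/mol for the barrier in enthalpy above the separated molecules at ωB97M-V/def2-TZVP//B3LYP-D3(BJ)/def2-SVP in the gas phase proved 1.1 kcal/mol too low, which counts as a hit.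

How do the two partners share the work of reaching the saddle point? The electronic distortion energy of partner A at B3LYP-D3(BJ)/def2-SVP in the gas phase, 1.7 kcal/mol, is smaller than that of partner B, 24.2 kcal/mol. Between the two distorted partners the calculation has an electronic interaction energy of -25.9 kcal/mol between the two distorted partners at the transition state at B3LYP-D3(BJ)/def2-SVP in the gas phase.

Now for the atoms at the saddle point. Along the peroxide link, we set O1-O7 measuring 1.43 Å at the reactant end of the path beside O1-O7 measuring 1.81 Å at the transition state. The link to sulfur shows S2-O1 measuring 2.18 Å, and the path ends with S2-O1 measuring 1.54 Å at the product end of the path. The contact from H1 to O9 comes in with H1-O9 measuring 1.69 Å at the transition state; the forecast of 1.65 Å for H1-O9 proved 0.04 Å too short, which counts as a hit. The far end of the path brings H1-O9 measuring 1.02 Å at the product end of the path. For the bond that H1 starts from, we have O1-H1 measuring 1.00 Å at the reactant end of the path and then O1-H1 measuring 1.00 Å at the transition state. The forecast of 1.01 Å for O1-H1 proved 0.01 Å too long, which counts as a hit.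

We need one more convention before we go on: the bond orders are of Wiberg's kind, in the IAO basis and the charges are IAO charges, at B3LYP-D3(BJ)/def2-SVP. Which way does charge travel between the partners? The gap from the HOMO of partner B to the LUMO of partner A at B3LYP-D3(BJ)/def2-SVP, 8.9 eV, is larger than the gap from the HOMO of partner A to the LUMO of partner B at B3LYP-D3(BJ)/def2-SVP, 5.4 eV. In the optimised structure, partner A has given up 0.42 e of charge at the transition state, and partner B has taken up 0.42 e of charge at the transition state. On sulfur we read a charge of 0.09 e on S2 at the reactant end of the path beside a charge of 0.39 e on S2 at the transition state. On the departing oxygen, a charge of -0.16 e on O7 at the reactant end of the path stands beside a charge of -0.34 e on O7 at the transition state.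

How far have the bonds come at the saddle point? Around O1 the structure shows an S2-O1 bond order of 0.43 and an O1-O7 bond order of 0.52. On the side of the hydrogen it shows an O1-H1 bond order of 0.73 and an H1-O9 bond order of 0.13. Measured against the whole path, S2-O1 has made 37% of its change in bond order, and O1-O7 has made 46% of its change in bond order. For the hydrogen, O1-H1 has made 3% of its change in bond order, and H1-O9 has made 13% of its change in bond order. Along the path H1-O9 and O1-H1 change together. Along the path H1-O9 lags behind S2-O1, and along the path O1-H1 lags behind O1-O7. That leaves the saddle point as a whole: on average the four forming and breaking bonds stand at 25% of their change in bond order at the transition state. The blind forecast that the transition state would be early holds: the saddle point is early.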